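The groups next to the manganese are where your question, how this hydride leaves the metal, has to start. Here is the step, in which a manganese hydride meets a phenyl ketone: `CN(C)[C@H]1CS[C@@H]([C:8](c2ccccc2)=[O:6])SC1.[MnH:5]<-1<-2(<-[C-]#[O+])(<-[C-]#[O+])<-[NH:4](CC[P:1]1(C)C)CC[P:7]2(C)C>>CN(C)[C@H]1CS[C@@H]([C@@H:8](c2ccccc2)[O-:6])SC1.[Mn+:5]<-1<-2(<-[C-]#[O+])(<-[C-]#[O+])<-[P:7](CC[NH:4]2CC[P:1]1(C)C)(C)C`

In the starting complex Mn5 holds two carbon monoxide ligands and an amine pincer with two dimethylphosphino arms. In the drawing an arrow marks a bond for which the ligand gives both electrons. Besides those groups, Mn5 carries the hydride H5, and N4 carries the hydrogen H4. The ketone has O6 on C8, and that same carbon bears a phenyl group and a sulfur-containing ring with a dimethylamino group on it. The two molecules form a single complex at the start. As drawn, the step is a hydride transfer from manganese to a carbonyl carbon, which gives an ion pair. As drawn, C8-H5 forms, and Mn5-H5 breaks. Behind the energies and coordinates stands OrbMol v2, a neural network potential. All three points were calculated with paired spins, as a singlet.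

The forecaster was given the structures, the type of step, the method and a remark on the start, and no number. The forecaster judged the metal electron-rich, with the strongly donating phosphorus arms and the amine making Mn5-H5 a good hydride donor, and it reasoned that the methyl groups on phosphorus left the approach to the carbonyl open. It rated C8 a fairly good electrophile, helped by the electron-withdrawing sulfurs on the neighbouring ring carbon, though it noted that the phenyl group lost its conjugation on reaction and that the substituent was bulky. It set the remote dimethylamino group aside as minor, apart from a possible competition for H4. It named charge separation in the gas phase as the main cost, with nothing around the developing alkoxide and cationic metal to stabilise them. It reasoned that H4 offered a hydrogen bond to O6 as negative charge built, which held the pair together and offset much of that penalty, and it therefore expected a moderate barrier measured from a bound complex. Because it took the ion pair to lie uphill of the neutral complex, it expected a somewhat late saddle point, with H5 well on its way to C8.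

No bond lengths are given for the start and the end, as too few were checked. Now follow H5 from Mn5 to C8. C8-H5 comes to 1.67 Å at the transition state, and Mn5-H5 is 1.76 Å at the saddle. On C8-H5 at the saddle the forecaster gave 1.55 Å, which is 0.12 Å too short. The guess of 1.76 Å for Mn5-H5 at the saddle point met the computed value. Next look at the other hydrogen, H4. O6···H4 is 1.79 Å at the saddle, and N4-H4 measures 1.03 Å at the saddle. Keep the carbonyl in view as well. O6-C8 is 1.24 Å at the saddle. Last, check the atoms that hold the pincer to the metal. At the transition state Mn5-N4 reads 2.14 Å, and Mn5-P1 is 2.29 Å in the transition structure. Mn5-P7 is 2.26 Å at the transition state.

Now for the energies. OrbMol v2 imitates ωB97M-V/def2-TZVPD; a small network trained at that level on like steps corrected the electronic energies. The electronic energies hold no zero-point energy, while a hydrogen moves in this step. Values are gas-phase electronic energy, measured from the first minimum. The step carries an activation barrier of 8.2 kcal/mol. One arrangement and conformer of the partners was followed, and a lower one may exist. On the barrier the forecaster named 14.0 kcal/mol, which is 5.8 kcal/mol too high. The end minus the start is -0.7 kcal/mol, too little to call one the lower. At the end H4 is still on N4 and holds O6, and the two ions lie together as a pair. Though it is not drawn, at the end H5 is still held by Mn5 as well. The remaining steps of the cycle were not computed.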